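Look at the two partners, and start with what sits on their reacting atoms. In `CCC[C:9]#[N+:5][S-:6]` a propyl group stands on C9. C9 is triply bonded to N5, which carries a formal plus charge, and N5 is bonded to S6, which carries a formal minus charge. So the reacting end is a chain of three heavy atoms, with the propyl group on one terminus and a bare sulfur as the other. In `[CH2:8]=[CH:7]SCC` the double bond runs between C7 and C8. What stands on these two carbons? C7 carries one hydrogen and the ethylthio group, joined through its sulfur, and C8 is a methylene end with two hydrogens.

Now the reaction as drawn: `CCC[C:9]#[N+:5][S-:6].CCS[CH:7]=[CH2:8]>>CCC[C:9]1=[N:5][S:6][C@H:7](SCC)[CH2:8]1`.

What has to change? Follow the labels. S6 ends up bonded to C7 and C9 ends up bonded to C8, so two bonds form, one at each terminus of the chain. How large is the ring they close? The product `CCC[C:9]1=[N:5][S:6][C@H:7](SCC)[CH2:8]1` holds a five-membered ring, with three ring atoms from one partner and two from the other. Where do the groups end up? C7 now carries two sulfur atoms, the ring sulfur S6 and the sulfur of the ethylthio group, along with its hydrogen and C8. The propyl group stays on C9, which is now a ring carbon, and C8 is the ring methylene between C7 and C9. As drawn, N5 and S6 bear no formal charge in the product. C7 has four different substituents, and the product is drawn with one configuration at that carbon.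

How high is the barrier for this step?

No structure was relaxed in a solvent: each number there rests on single points at the gas-phase geometries and is set against the gas phase; energies are electronic, at B3LYP-D3(BJ)/def2-SVP, the barrier counted from the complex of the two partners; 0.5 kcal/mol or less counts as about the same. The calculation gives a barrier of 12.2 kcal/mol in the gas phase for this step. In the conductor-like model acetonitrile raises the barrier by 0.4 kcal/mol and toluene raises it by 0.2 kcal/mol: both count as about the same as in the gas phase. In SMD acetonitrile raises the barrier by 0.4 kcal/mol and toluene raises it by 0.5 kcal/mol: both count as about the same as in the gas phase. Which of the two continuum models is used, the conductor-like one or SMD, moves the barrier by no more than 0.5 kcal/mol for either solvent. Charges are IAO charges. The labelled atoms are C9, N5 and S6 of the chain and C7 and C8 of the vinyl group; C9-C8 and S6-C7 are the new bonds, C9-N5 goes from a triple to a double bond, and C8-C7 drops to a single bond. The labelled atoms bear about as much charge, whatever its sign, at the transition state as at the reactant end of the path. Take 100 steps computed alike whose labelled atoms bear about as much charge, signs aside, at the transition state: acetonitrile in the conductor-like model lowers the barrier in 48 of them, leaves it about the same in 35 and raises it in 17; this step is among the 35 with about the same barrier; in SMD acetonitrile leaves this step's barrier about the same.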